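The bonds that form and break are set out in this step: `[Cu:6]<-1(<-[C:3]2N(C=CN2C(C)C)C(C)C)([B:5]2OC(C)(C(C)(C)[O:2]2)C)<-[CH:1](=[CH2:7]1)CNC([NH:4]c1c(cc2cnc(C)nc2n1)-c1c(Cl)cccc1Cl)=O>>[Cu:6](<-[C:3]1N(C(C)C)C=CN1C(C)C)[C@H:1]([CH2:7][B:5]1[O:2]C(C)(C(O1)(C)C)C)CNC(=O)[NH:4]c1c(-c2c(Cl)cccc2Cl)cc2c(nc(nc2)C)n1`. In the drawing C7-B5 forms, and Cu6-B5 and Cu6-C7 break. The drawing shows an insertion of an alkene into a copper-boron bond that leaves copper on the inner carbon. On the drawing, Cu6 sits between a boryl group and an alkene. The boryl group is a pinacol boronate, with B5 in a ring that holds O2 and a second oxygen. The alkene lies side-on at the metal through C1 and C7; C7 is a terminal methylene, and C1 carries a methylene group that leads to a urea. The urea nitrogen that bears H4 ends in a pyridopyrimidine with a dichlorophenyl group. In the starting complex Cu6 bears a diisopropyl imidazolylidene carbene. All three points were treated as singlets. Both geometries and energies rest on OrbMol v2 (a neural network potential); OrbMol v2 was fitted to ωB97M-V/def2-TZVPD, and a small network trained at that level on similar steps corrected energies and geometries alike. The final form is an alkyl copper complex, with Cu6 on C1 and the pinacol boronate on the methylene carbon C7. The drawing set the direction of addition, the calculation did not find it, and the direction that puts Cu6 on C7 is not part of this account.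

The drawing leaves several questions open. Does Cu6-B5 stretch by the saddle point? Does C7 stay on the metal there? How far does C1-C7 stretch as the alkene is consumed? Does H4 stay near O2 while boron moves? How far does the saddle point lie above the start?

The lengths at the three points give the shape of the step. Cu6-B5 is 2.05 Å both before the step and at the saddle point. Cu6-C7 is 2.09 Å before the step, 1.97 Å in the transition state and 2.96 Å after the step. The saddle-point length of C7-B5 is left out, as the method fixes it less well. After the step C7-B5 comes to 1.56 Å. Cu6-C1 goes from 2.19 Å through 2.04 Å at the transition state to 1.96 Å. C1-C7 moves from 1.37 Å through 1.47 Å in the transition state to 1.56 Å. Cu6-C3 reads 1.93 Å in the transition state, against 2.01 Å before the step and 1.95 Å after the step. The distance H4···O2 reads 2.0 Å at the saddle, against 1.9 Å before the step and 2.1 Å after the step. Gas-phase electronic energy is meant, measured from the starting form. The step has a barrier that comes to 8.6 kcal/mol. The barrier belongs to one starting conformer. Counted from the start, the final form is 30.8 kcal/mol lower. The same profile gives 39.4 kcal/mol for the reverse step. No other reactive group of the molecule was tried. The remaining steps of the cycle were not computed.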